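The structures in `COC(=O)c1ccc([N:7]2[CH2:5][CH2:3][C:1]2=O)cc1>>COC(=O)c1ccc([N:7]=[C:1]=O)cc1.[CH2:5]=[CH2:3]` show which groups sit on or next to the reacting atoms. As drawn, from left to right, this step is a [2+2] cycloreversion of a beta-lactam to an alkene and an isocyanate. The reactant, `COC(=O)c1ccc([N:7]2[CH2:5][CH2:3][C:1]2=O)cc1`, holds a four-membered ring of one nitrogen and three carbons. The ring atoms are N7, C5, C3 and C1, in that sequence, with C1 bonded to N7. C1 is the carbonyl carbon of the lactam: it carries a doubly bonded oxygen and no hydrogen, and its two further neighbours are N7 and C3. C3 and C5 are both methylene carbons, each with two hydrogens and no other substituent. C3 stands next to the carbonyl group, and C5 stands next to the nitrogen. N7 bears no hydrogen: its three neighbours are C1, C5 and one carbon of a benzene ring. That benzene ring has two substituents, set para to each other: N7 and a methyl ester group. The ester group is attached through its own carbonyl carbon and is joined to the reacting atoms through the benzene ring. Ester and benzene ring stay unchanged from left to right.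

Two bonds of the four-membered ring break in this step, C3-C1 and C5-N7. These two bonds share no atom. C3-C5 rises to a double bond, and the two methylene carbons leave as ethene, `[CH2:5]=[CH2:3]`, which bears no substituent. N7-C1 rises to a double bond. C1 keeps its doubly bonded oxygen, and in the product `COC(=O)c1ccc([N:7]=[C:1]=O)cc1` it is the carbon of the isocyanate group, with double bonds to N7 and to that oxygen. N7 ends with two neighbours, C1 and the benzene ring carbon, and the para ester group stays with it in the isocyanate. The hydrogens on C3 and C5 stay where they are. One molecule thus splits into two: C3 and C5 pass to one product, C1 and N7 to the other.

A bond's progress is the share made of its change in Wiberg bond order from end to end of the path; the energies, electronic, in the gas phase, at B3LYP-D3(BJ)/def2-SVP, count from the minimum at the reactant end of the path. The barrier comes to 58.5 kcal/mol, the reaction energy to +17.5 kcal/mol. The saddle point has C3-C1 at 1.91 Å (bond order 0.44) and C5-N7 at 2.26 Å (bond order 0.20). The 34 steps of its class, computed alike, have a median of 66% for how far the two breaking bonds have come at the saddle point, and eight of ten lie between 55% and 66%; here it is 66% on the mean: this step lies at the upper edge of that span. Of these steps the half with a reaction energy of +13.8 kcal/mol or under has its saddle points at a median of 62%, the other half at 66%: in this class the two halves do not part clearly; this step is of the more uphill half. Its class beside two others computed alike, in the order of their median reaction energies; each gives that median and the median of how far the bonds have come at the saddle points: a Diels-Alder reaction, 3,848 steps: -34.9 kcal/mol, 35%; a 6 pi electrocyclic ring closure, 174 steps: -22.7 kcal/mol, 40%; this step's class, 34 steps: +13.8 kcal/mol, 66%. Over the steps of this step's class the bond in C3-C1's place is the further along at the saddle point in 0 of every 100, the one in C5-N7's place in 94; in 6 the two are level or no call can be made; in this step C5-N7 is the further along.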